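Which atoms form the ring in which the bonds change in this step, `CC[C:4](C)=[N+:2]=[N-:7].CO[C:9]#[CH:5]>>CC[C@:4]1(C)[N:2]=[N:7][CH:5]=[C:9]1OC`?

The step drawn here, read from left to right, is a 1,3-dipolar cycloaddition of a diazo compound to an alkyne.

The ring is a good place to begin, and it has five atoms: C4, N2, N7, C5 and C9. Three of them come from the diazo compound on the left. There, C4 carries a methyl and an ethyl group and is doubly bonded to N2, N2 bears a formal plus charge, and the terminal N7 bears a formal minus charge. The other two ring atoms are the triply bonded carbons of the alkyne, C9 and C5. C9 carries a methoxy group, attached through its oxygen, and C5 carries one hydrogen.

On the right stands one neutral molecule, a five-membered ring with no formal charges. Two bonds are new on this side. C4-C9 forms at one end of the three-atom nitrogen-bearing chain, and N7-C5 forms at the other. Within the old molecules, C4-N2 drops to a single bond and C9-C5 drops to a double bond. C4 is now a ring carbon with four different substituents, and the product is drawn with a defined configuration at that centre.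

The class is one in which two molecules become one; each reaction energy is the difference between the separate, relaxed molecules of the two sides: what the product side has, less what the reactant side has; the geometries, the harmonic frequencies and the energies all come from one level, B3LYP-D3(BJ)/def2-SVP in the gas phase. For this step the calculation gives a reaction energy of -67.6 kcal/mol in electronic energy and of -62.4 kcal/mol with zero-point energy: its correction is +5.2 kcal/mol. The correction is a change in zero-point energy, the energy that every vibration keeps even at absolute zero: one molecule made from two has more vibrations than the two had together. Whatever the class, over 22,029 computed steps in which two molecules become one, the largest with 28 non-hydrogen atoms, +4.5 kcal/mol is the median correction, and from +3.4 kcal/mol to +5.6 kcal/mol lie four in five; for a step whose class is not counted, that gives: electronic reaction energy plus 4.5 kcal/mol, margin 1.1 kcal/mol. That count is mostly of cycloadditions, though, and a whole class of any kind can lie outside its margin. Among 479 counted steps of this class the median correction is +4.5 kcal/mol; +3.7 kcal/mol to +5.4 kcal/mol holds four in five; the step told here stands inside that range. With the class known, add 4.5 kcal/mol to a further step's electronic reaction energy to get the one with zero-point energy, with a margin of 0.9 kcal/mol (how far that range reaches from its median); what the margin covers is the correction's spread, not the error of a reaction energy. On this step the coarser rule gives -63.1 kcal/mol against -62.4 kcal/mol computed: 0.7 kcal/mol apart, inside the coarser rule's margin of 1.1 kcal/mol. By the class's median, -67.6 kcal/mol plus 4.5 kcal/mol, the estimate for this step is -63.1 kcal/mol: a gap of 0.7 kcal/mol to the computed -62.4 kcal/mol, inside the class's margin of 0.9 kcal/mol; of the two rules neither lands nearer.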